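`COc1ccc([C:4]#[CH:2])cc1.C[S:3][OH:1]>>COc1ccc(/[CH:4]=[CH:2]/[S@:3](C)=[O:1])cc1`

`FC(F)(F)[C:4]#[CH:2].C[S:3][OH:1]>>C[S@@:3](/[CH:2]=[CH:4]/C(F)(F)F)=[O:1]`

Taken from left to right as drawn, each of the two reactions is a syn addition of a sulfenic acid to an alkyne over five centres, giving the vinyl sulfoxide.

One group separates the 4-methoxyphenyl member from the trifluoromethyl member: the substituent on C4, a 4-methoxyphenyl group in the one and a trifluoromethyl group in the other. The left-hand side of each reaction holds two molecules, a terminal alkyne with C4 and C2 joined by a triple bond, and the sulfenic acid, in which S3 is bonded to O1 and O1 carries H1. The right-hand side of each reaction holds one molecule, the vinyl sulfoxide. Two bonds stand there that the left-hand side lacks: C4-H1 and C2-S3. One bond of the left-hand side is gone: O1-H1. C4-C2 is drawn as a double bond on the right-hand side, and the sulfur-oxygen bond, single in the acid, is drawn double in the sulfoxide. The changed group sits on an atom whose bonds change, and it does so on both sides: on the left-hand side it is bonded to the alkyne carbon C4, and on the right-hand side C4 carries it alongside the former H1. C2, the neighbour of C4, carries S3.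

What is compared throughout is the electronic reaction energy at B3LYP-D3(BJ)/def2-SVP; for both members the reaction energy is taken between the separate, relaxed molecules of the two sides, right-hand side less left-hand side; structures are not part of the comparison: reactants and products are the gas-phase ones in both media; lower means more negative or less positive, and a lower member is named only where the two differ by more than 1.0 kcal/mol.

Taken in the gas phase, the reaction energy is -26.6 kcal/mol in the 4-methoxyphenyl member's case and -32.3 kcal/mol in the trifluoromethyl member's: a difference of 5.7 kcal/mol, and the trifluoromethyl member lies lower.

The 4-methoxyphenyl member has a reaction energy of -26.4 kcal/mol in a conductor-like polarizable continuum model of toluene, the trifluoromethyl member one of -32.5 kcal/mol; the trifluoromethyl member's reaction energy is the lower of the two, by 6.1 kcal/mol.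

On paper, the trifluoromethyl member's reaction forwards and the 4-methoxyphenyl member's backwards add up to an exchange, whose energy is the trifluoromethyl member's reaction energy less the 4-methoxyphenyl member's.

Between the gas phase and the conductor-like model of toluene the shifts in reaction energy are +0.2 kcal/mol for the 4-methoxyphenyl member, -0.2 kcal/mol for the trifluoromethyl member; with its sign, the difference is -5.7 kcal/mol before and -6.1 kcal/mol after the change, 0.4 kcal/mol apart.

The count for this class covers 279 pairs built from 200 reactions: the median sizes are 0.6 kcal/mol for the shift of a reaction energy and 0.3 kcal/mol for the change of a difference; in eight pairs out of ten the change stays at 0.5 kcal/mol or less; 191 pairs can be ranked in the gas phase, and in the conductor-like model of toluene the ranking is unchanged in 181, reversed in none and lost, as too close, in 10; the pairs counted for the class include this pair.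

Given a further pair from this class, estimate the difference in the conductor-like model of toluene by the one in the gas phase; eight times out of ten the two lie within 0.5 kcal/mol; of the 191 ranked pairs the ranking survives in 181; one reaction energy alone shifts by 0.6 kcal/mol in the median, at least double the 0.3 kcal/mol of a difference; agreement between the two settings is counted; the accuracy of the continuum model is a separate matter.

This pair: a change of 0.4 kcal/mol in the difference, within the 0.5 kcal/mol that covers eight pairs in ten; the ranking is the same both times: the trifluoromethyl member lies lower in the gas phase and in the conductor-like model of toluene.

How often such an estimate holds was counted on some computed cases of the class; for further cases it may hold less often.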